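What do two kinds of calculation give for the barrier of this step, and what do I allow for on a next step of its class?

Start with the groups at the reacting atoms in `CN(C)[N:7](C)[O:8][CH3:2]>>CN(C)[N+:7](C)([O-:8])[CH3:2]`: O8 bears the methyl carbon C2 and is bonded to N7, and N7 also bears a methyl group and a dimethylamino group.

A class here gathers steps in which the same bonds change; in this step a carbon-nitrogen bond forms and a carbon-oxygen bond breaks; its fellow members are steps that start from one molecule, from two public data sets, recomputed here. The sorting looks at the changing bonds and at which of them share an atom, at nothing beyond in the molecule; the members hold up to 10 non-hydrogen atoms.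

Now let us read the step itself, one piece of the drawing at a time. The reactant is a single neutral molecule, a hydrazine with a methoxy group on N7, and it has seven non-hydrogen atoms: four carbons, two nitrogens and one oxygen. No atom in it bears a formal charge. The methyl carbon C2 is the atom that changes partner: the C2-O8 bond breaks and the C2-N7 bond forms in the same step. O8 and N7 are neighbours as drawn, and C2 passes from one to the other. At the saddle point the reacting atoms C2, N7 and O8 form a ring of three atoms. In the product, the new bond is C2-N7: N7 now bears a formal positive charge and four neighbours, and O8, bonded to N7 alone, bears a formal negative charge.

On geometries from B3LYP-D3(BJ)/def2-SVP throughout: electronic energies in the gas phase, with barriers from the minimum at the reactant end of the path. Between M06-2X/def2-TZVP and ωB97M-V/def2-TZVP this step's barrier moves by -2.1 kcal/mol: from 76.1 kcal/mol to 74.0 kcal/mol. Its class, 120 steps computed alike, has a median of -2.3 kcal/mol for that change, with eight of ten from -3.1 kcal/mol to -0.2 kcal/mol: this step lies inside that span. Take the barrier at M06-2X/def2-TZVP of a next step computed alike and add the median of its class; the barrier at ωB97M-V/def2-TZVP should lie within 2.1 kcal/mol of that: it held in eight of ten or more of these steps. Taken as it is, this step's barrier at M06-2X/def2-TZVP misses the one at ωB97M-V/def2-TZVP by 2.1 kcal/mol; with the median added it reads 73.8 kcal/mol and misses by 0.2 kcal/mol: within the allowance. This step is itself among the 120 steps counted.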